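The bonds to account for in `CC(C)(C)O[C@:3]1(C)[CH2:1][O:8][C:2]1=O>>CC(C)(C)O[C:3](C)=[C:2]=O.[CH2:1]=[O:8]` are C3-C1 and O8-C2: both break, and no new connection between atoms appears. The reactant `CC(C)(C)O[C@:3]1(C)[CH2:1][O:8][C:2]1=O` is a four-membered ring of C3, C1, O8 and C2, with C2 as the carbonyl carbon of the lactone and C3 carrying a methyl group and a tert-butoxy group. Cleavage of C3-C1 and O8-C2 leaves the methylene carbon C1 bonded to O8, and this pair departs as `[CH2:1]=[O:8]`. C3 and C2 stay joined and end up in `C[C:3](=[C:2]=O)OC(C)(C)C`. C3-C2 rises to a double bond. C1-O8 rises to a double bond. As drawn, from left to right, this step is a [2+2] cycloreversion of a beta-lactone to a ketene and a carbonyl compound.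

What remains open cannot be read from the drawing. How high does the saddle point of this step lie above the reactant? What energy separates the two products from the reactant? And how far do those numbers differ from one level to another?

The saddle point and the minima on both sides were optimised at B3LYP-D3(BJ)/def2-SVP, and each other level in this discussion is a single point on those structures. Here the level is B3LYP-D3(BJ)/def2-SVP in the gas phase, energies are told in electronic energy and a barrier is measured from the reactant at its lowest located minimum, save where something else is named. The aim here is narrow: this one saddle point, these levels, and no ranking among them.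

The differences come first, taken one level at a time. With B3LYP-D3(BJ)/def2-SVP as the reference, M06-2X/6-31G(d)//B3LYP-D3(BJ)/def2-SVP gives a barrier, counted from the reactant at its lowest located minimum, that is 7.9 kcal/mol higher, in electronic energy in the gas phase. Turning to the second single point, with B3LYP-D3(BJ)/def2-SVP as the reference, PBE0-D3(BJ)/def2-TZVP//B3LYP-D3(BJ)/def2-SVP gives a barrier, counted from the reactant at its lowest located minimum, that is 4.6 kcal/mol higher, in electronic energy in the gas phase. For the third single point, with B3LYP-D3(BJ)/def2-SVP as the reference, ωB97X-D/6-311+G(d,p)//B3LYP-D3(BJ)/def2-SVP gives a barrier, counted from the reactant at its lowest located minimum, that is 7.4 kcal/mol higher, in electronic energy in the gas phase.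

The barriers themselves are taken in the same order of levels. For the geometry's own level, the step carries a barrier of 55.9 kcal/mol above the reactant at its lowest located minimum, in electronic energy at B3LYP-D3(BJ)/def2-SVP in the gas phase. The first single point returns a barrier of 63.8 kcal/mol above the reactant at its lowest located minimum, in electronic energy at M06-2X/6-31G(d)//B3LYP-D3(BJ)/def2-SVP in the gas phase. With the second comes a barrier of 60.5 kcal/mol above the reactant at its lowest located minimum, in electronic energy at PBE0-D3(BJ)/def2-TZVP//B3LYP-D3(BJ)/def2-SVP in the gas phase. Closing the sequence stands a barrier of 63.3 kcal/mol above the reactant at its lowest located minimum, in electronic energy at ωB97X-D/6-311+G(d,p)//B3LYP-D3(BJ)/def2-SVP in the gas phase.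

The remaining question concerns the two ends of the step: the reactant on one side, the separated ketene and carbonyl compound on the other. The geometry's own level assigns a reaction energy of 42.7 kcal/mol between the separate, relaxed molecules of the two sides, in electronic energy at B3LYP-D3(BJ)/def2-SVP in the gas phase. In the same sequence, the first single point assigns a reaction energy of 47.9 kcal/mol between the separate, relaxed molecules of the two sides, in electronic energy at M06-2X/6-31G(d)//B3LYP-D3(BJ)/def2-SVP in the gas phase. The second has a reaction energy of 46.3 kcal/mol between the separate, relaxed molecules of the two sides, in electronic energy at PBE0-D3(BJ)/def2-TZVP//B3LYP-D3(BJ)/def2-SVP in the gas phase. The third closes the account with a reaction energy of 43.0 kcal/mol between the separate, relaxed molecules of the two sides, in electronic energy at ωB97X-D/6-311+G(d,p)//B3LYP-D3(BJ)/def2-SVP in the gas phase.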